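`C[O:4][C@@:3]1(CC(F)(F)F)[N:8]=[N:9]1`

Bonds C3-N8 and C3-N9 are the ones to ask about in `C[O:4][C@@:3]1(CC(F)(F)F)[N:8]=[N:9]1>>C[O:4][C:3]CC(F)(F)F.[N:8]#[N:9]`.

The step drawn here, read from left to right, is a loss of dinitrogen from a diazirine to a carbene.

What stands on the left? One molecule, `C[O:4][C:3]1(CC(F)(F)F)[N:8]=[N:9]1`, is built on a three-membered ring of one carbon and two nitrogens. In it, N8 and N9 share a double bond, and each of them is joined to C3 by a single bond.

What else sits at C3? The ring carbon bears a methoxy group through O4 and a trifluoroethyl group through its methylene carbon, alongside its two bonds to nitrogen.

What stands on the right? There are two molecules, the carbene `CO[C]CC(F)(F)F` and dinitrogen `N#N`. Both nitrogen atoms end in dinitrogen, and all the carbon, oxygen and fluorine atoms end in the carbene. No atom on either side bears a formal charge.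

Which bonds are gone? C3-N8 and C3-N9 break, and the ring is lost with them. C3 has four bonded neighbours on the left and two on the right.

Which bonds are new? No bond joins two atoms that are unbonded on the left. N8-N9 rises to a triple bond.

The two reaction energies told here are taken between the separate, relaxed molecules of the two sides, as the product side's energy less the reactant side's; geometries, harmonic frequencies and energies are all computed at B3LYP-D3(BJ)/def2-SVP in the gas phase; throughout this class one molecule becomes two; each species counts as an ideal gas at 1 atm, 298.15 K. For this step the calculation gives a reaction energy of 6.4 kcal/mol in electronic energy and of -6.8 kcal/mol in free energy: its correction is -13.2 kcal/mol. One molecule ends as two, so vibration has turned into free motion: the entropy term alone comes to -10.8 kcal/mol; beside the entropy term stands -2.4 kcal/mol of zero-point energy and thermal enthalpy. Class aside, over 8,144 computed steps in which one molecule becomes two, none larger than 24 non-hydrogen atoms, around a median of -15.1 kcal/mol, four in five of the corrections lie from -17.1 kcal/mol to -13.3 kcal/mol; without a class to go by, the estimate is the electronic reaction energy less 15.1 kcal/mol, give or take 2.0 kcal/mol. That margin comes from the steps counted, most of which lose a small molecule, and does not hold for every class: many steps that split a molecule take off about 18 kcal/mol. Among 107 counted steps of this class the median correction is -14.3 kcal/mol; -14.8 kcal/mol to -12.9 kcal/mol holds four in five; the step told here stands inside that range. The reaction energy in free energy of a further step of this class is estimated by its electronic reaction energy less 14.3 kcal/mol, the margin being 1.4 kcal/mol, that range's farthest reach from its median; such a margin covers the correction alone and says nothing of how accurate either reaction energy is. On this step the coarser rule gives -8.7 kcal/mol against -6.8 kcal/mol computed: 1.9 kcal/mol apart, inside the coarser rule's margin of 2.0 kcal/mol. Worked with the class's median, 6.4 kcal/mol less 14.3 kcal/mol comes to -7.9 kcal/mol, 1.1 kcal/mol from the computed -6.8 kcal/mol, inside the class's margin of 1.4 kcal/mol; of the two the class's rule lands nearer. This step's electronic reaction energy is better taken from ωB97M-V/def2-TZVP, which on the same geometries gives +0.1 kcal/mol.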